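Look at the two molecules on the board: `N#C[c:2]1[cH:9][cH:1]o[cH:5]1` and `O=C(C(F)(F)F)[CH:7]=[CH2:8]`. They are the same starting structures for all four paths, and what differs is how they meet. In the furan ring, C1 and C5 are the two carbons joined to the oxygen, and the cyano group stands on C2, right next to C5. In the alkene, C7 carries the trifluoroacetyl group and C8 is the methylene end.

Which carbon goes to which? There are two answers. On the meta paths, C1-C8 and C5-C7 form. On the para paths, C1-C7 and C5-C8 form. Each pairing then comes under two names, exo and endo. Compare the two meta products, `N#C[C:2]1=[CH:9][C@H:1]2[CH2:8][C@H:7](C(=O)C(F)(F)F)[C@@H:5]1O2` for exo and `N#C[C:2]1=[CH:9][C@H:1]2[CH2:8][C@@H:7](C(=O)C(F)(F)F)[C@@H:5]1O2` for endo: the handedness at C7 is what differs. The para products, `N#C[C:2]1=[CH:9][C@H:1]2O[C@@H:5]1[CH2:8][C@@H:7]2C(=O)C(F)(F)F` for exo and `N#C[C:2]1=[CH:9][C@H:1]2O[C@@H:5]1[CH2:8][C@H:7]2C(=O)C(F)(F)F` for endo, differ at C7 in the same way.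

The rest is common to all four. At the transition state the reacting atoms form a ring of six atoms. On the way to the product, C9-C2 rises to a double bond, C1-C9 and C2-C5 drop to single bonds, and C7-C8 drops to a single bond too.

That leaves you with three open questions. How far has each new bond come at each transition state? How high is each barrier? And what sets the four transition states apart?

Start with the bonds, and keep in mind that the bond orders are of Wiberg's kind, in the IAO basis, at B3LYP-D3(BJ)/def2-SVP. Take the meta pairing under its exo name. C1-C8 stands at 57% of its change in bond order at the transition state of the exo meta path, and C5-C7 stands at 30% of its change in bond order. Now swap the pairing and keep the name. C1-C7 stands at 22% of its change in bond order at the transition state of the exo para path, while C5-C8 stands at 60% of its change in bond order. Go back to the meta pairing, this time under the endo name. C1-C8 stands at 60% of its change in bond order at the transition state of the endo meta path, and C5-C7 stands at 24% of its change in bond order. One path remains, para and endo. C1-C7 stands at 18% of its change in bond order at the transition state of the endo para path, and C5-C8 stands at 59% of its change in bond order. And the two forming bonds as a pair? On average the two forming bonds stand at 44% of their change in bond order at the transition state of the exo meta path, and on average the two forming bonds stand at 41% of their change in bond order at the transition state of the exo para path. For the remaining two, on average the two forming bonds stand at 42% of their change in bond order at the transition state of the endo meta path, and on average the two forming bonds stand at 39% of their change in bond order at the transition state of the endo para path.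

Now, how high are the barriers? For everything that comes next, unless something else is named, an energy here is an electronic energy at ωB97M-V/def2-TZVP on geometries from B3LYP-D3(BJ)/def2-SVP in the gas phase, and a barrier is counted from the separated molecules. In rising order of the barrier in electronic energy above the separated molecules at ωB97M-V/def2-TZVP//B3LYP-D3(BJ)/def2-SVP in the gas phase: the endo para path, 15.1 kcal/mol; the endo meta path, 16.3 kcal/mol, and the exo para path, 16.4 kcal/mol, and the exo meta path, 17.3 kcal/mol, about the same.

Set the two endo paths side by side: the endo para path is favoured over the endo meta path, of the paths computed, and the barrier in electronic energy above the separated molecules at ωB97M-V/def2-TZVP//B3LYP-D3(BJ)/def2-SVP in the gas phase of the endo para path lies 1.2 kcal/mol below that of the endo meta path. Keep the para pairing and change the name. The barrier in electronic energy above the separated molecules at ωB97M-V/def2-TZVP//B3LYP-D3(BJ)/def2-SVP in the gas phase of the endo para path lies 1.3 kcal/mol below that of the exo para path. Now take the pair that differs in both pairing and name. The barrier in electronic energy above the separated molecules at ωB97M-V/def2-TZVP//B3LYP-D3(BJ)/def2-SVP in the gas phase of the exo meta path lies 2.2 kcal/mol above that of the endo para path. Over all four paths, you are looking at a range of 2.2 kcal/mol between the lowest and the highest value of the barrier in electronic energy above the separated molecules at ωB97M-V/def2-TZVP//B3LYP-D3(BJ)/def2-SVP in the gas phase in the series.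

And the products, what does each path release or take up on the way to them? In rising order of the reaction energy in electronic energy between the separate, relaxed molecules of the two sides at ωB97M-V/def2-TZVP//B3LYP-D3(BJ)/def2-SVP in the gas phase: the endo meta path, -13.9 kcal/mol, and the endo para path, -13.9 kcal/mol, and the exo para path, -13.6 kcal/mol, and the exo meta path, -13.5 kcal/mol, about the same.

What sets the transition states apart? One measure to look at is the synchronicity. In rising order of the synchronicity at the transition state: the endo para path, 0.46; the exo para path, 0.54, and the endo meta path, 0.57, about the same; the exo meta path, 0.69. Which bond has come further on each path? On the meta side, C1-C8 is further along than C5-C7 at the transition state of the exo meta path, and C1-C8 is further along than C5-C7 at the transition state of the endo meta path. On the para side, at the transition state of the exo para path, C5-C8 is further along than C1-C7, and at the transition state of the endo para path, C1-C7 is less advanced than C5-C8. Where does each transition state stand on its way from the reactants to the product? The transition state of the exo meta path is central, and the transition state of the exo para path is central. For the endo paths, the transition state of the endo meta path is central, and the transition state of the endo para path is early.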